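Two bonds have to be made in `C[N+:9](=[CH2:5])[CH2-:3].C[C:1]#[C:6]c1ncco1>>C[N:9]1[CH2:5][C:1](C)=[C:6](c2ncco2)[CH2:3]1`: C5-C1 and C3-C6. Nothing on the left joins those atoms, and the right side holds both. No bond is drawn as breaking outright. The drawing still asks something of bonds already there: C5-N9 drops to a single bond, and C1-C6, drawn triple, ends as a double bond.

Check the atoms one by one. N9 carries the formal positive charge, a methyl group, a double bond to C5 and a single bond to C3, and C3 carries the formal negative charge. On the other molecule, C1 carries a methyl group, and C6 carries a ring of five atoms holding one nitrogen and one oxygen. That ring stays as drawn on both sides. In the drawn product N9 and C3 stand uncharged, and N9 keeps its methyl group. The product ring holds five atoms, N9, C5, C1, C6 and C3, with C1 and C6 joined by the double bond. So C3 ends up on the carbon with the ring, and C5 on the carbon with the methyl group.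

As drawn, from left to right, this step is a 1,3-dipolar cycloaddition of an azomethine ylide to an alkyne.

The drawing shows only the two ends; the way between them has to be checked. The setting, unless another is named: electronic energy, B3LYP-D3(BJ)/def2-SVP, the gas phase, with a barrier measured from the complex of the two partners. The bond orders are of Wiberg's kind, in the IAO basis and the charges are IAO charges.

Take nothing on trust, and start with the atoms that have to meet: how far apart are C5 and C1, and C3 and C6, at a point near the start of the stretch in which the bonds change? 2% into the stretch of the path in which the bonds change, the electronic energy at B3LYP-D3(BJ)/def2-SVP in the gas phase stands at 2.4 kcal/mol above the complex of the two partners; C5-C1 is 2.75 Å long (bond order 0.09), C3-C6 is 2.86 Å long (0.05).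

Where on this path does the transition state lie? The transition state is reached at 22% of the stretch of the path in which the bonds change. How high does it stand? The calculation gives a 3.7 kcal/mol barrier at B3LYP-D3(BJ)/def2-SVP in the gas phase, in electronic energy, above the complex of the two partners. A second level places beside it a 4.4 kcal/mol barrier at ωB97M-V/def2-TZVP//B3LYP-D3(BJ)/def2-SVP in the gas phase, in electronic energy, above the complex of the two partners.

How far have the bond changes come at that saddle point? Judged by how far the bond changes have come at the transition state, 17% on average (under 40% early, over 60% late), the transition state is early; the per cent of the stretch says where it lies on the way, which is another measure. Along the path the bonds change in one stage.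

What lengths and bond orders do C5-C1 and C3-C6 reach at the close of that stretch? 100% into the stretch of the path in which the bonds change, the electronic energy at B3LYP-D3(BJ)/def2-SVP in the gas phase stands at 58.1 kcal/mol below the complex of the two partners; C5-C1 is 1.54 Å long (bond order 0.98), C3-C6 is 1.55 Å long (0.95). The path goes on beyond the point at 100% of that stretch: the energy there is still 22.7 kcal/mol above the minimum at the product end of the path. The whole path carries a -80.8 kcal/mol reaction energy at B3LYP-D3(BJ)/def2-SVP in the gas phase, in electronic energy, between the minima at the two ends of the path.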